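`C[C:8](=[O:4])[C:1](c1cccnc1)=[C:3]=[O:7].CO[C:2]#[CH:10]>>CO[c:2]1[o:4][c:8](C)[c:1](-c2cccnc2)[c:3](=[O:7])[cH:10]1`

`C[C:8](=[O:4])[C:1](c1ncco1)=[C:3]=[O:7].CO[C:2]#[CH:10]>>CO[c:2]1[o:4][c:8](C)[c:1](-c2ncco2)[c:3](=[O:7])[cH:10]1`

The two reactions drawn here belong to one class: read from left to right, each is a [4+2] cycloaddition of an alpha-oxoketene with an alkyne to a 4H-pyran-4-one.

The single change between the two structures is the ring on C1: a 3-pyridyl group in the 3-pyridyl member, an oxazol-2-yl group in the oxazol-2-yl member. The 3-pyridyl group is a six-membered ring with one nitrogen, joined to C1 through a ring carbon separated from the nitrogen by one further carbon. The oxazol-2-yl group is a five-membered ring with one oxygen and one nitrogen, joined to C1 through the ring carbon between those two atoms. All else is common to both reactions. C1 belongs to a ketene unit, in which it is double-bonded to C3, and C3 is double-bonded to O7. C1 also bears an acetyl group, whose carbonyl carbon C8 is double-bonded to O4 and carries a methyl group. The partner is an alkyne: C2 bears a methoxy group, C10 bears a hydrogen, and a triple bond joins them. Two bonds form, O4-C2 and C3-C10. O4-C8 and C1-C3 each drop to a single bond, C8-C1 rises to a double bond, and C2-C10 drops to a double bond. The changed group stands on C1, an atom that gains no new neighbour and loses none. C1 is bonded to C3, one end of the new C3-C10 bond. Each product is a six-membered ring of O4, C2, C10, C3, C1 and C8, with a carbonyl group at C3, a methoxy group on C2, a methyl group on C8 and the changed group on C1.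

For either member a barrier is the height above the separated molecules; a gap is called only where it is larger than 1.0 kcal/mol; no structure is optimised anew for the other kind of energy: geometries and harmonic frequencies are those of B3LYP-D3(BJ)/def2-SVP; the level and the medium stay the same throughout: B3LYP-D3(BJ)/def2-SVP, in the gas phase; a free energy here means 298.15 K and an ideal gas at 1 atm for every molecule; two freely moving molecules have become one body at the saddle point, which trades translation and rotation for vibration, and the free energy counts this trade where the electronic energy does not. In electronic energy one finds a barrier of 5.6 kcal/mol for the 3-pyridyl member and of 3.5 kcal/mol for the oxazol-2-yl member, a gap of 2.1 kcal/mol with the oxazol-2-yl member as the lower. The 3-pyridyl member's barrier stands at 18.6 kcal/mol and the oxazol-2-yl member's at 16.4 kcal/mol in free energy; between the two lies a gap of 2.2 kcal/mol, the oxazol-2-yl member being the lower. Between electronic energy and free energy the two barriers move by +13.0 kcal/mol (the 3-pyridyl member) and +12.9 kcal/mol (the oxazol-2-yl member): the gap (the oxazol-2-yl member's barrier less the 3-pyridyl member's) goes from -2.1 kcal/mol to -2.2 kcal/mol and so moves by 0.1 kcal/mol. Over 301 counted pairs, made of 218 reactions of this class, the sizes of the moves have these medians: 12.7 kcal/mol for a barrier, 0.5 kcal/mol for a gap; for eight of ten gaps the move is 0.8 kcal/mol or less; 196 of the pairs have a gap that is called in electronic energy: in free energy the order is kept in 170 of these, turned round in none and too close to call in 26; this pair is one of those counted. Where a further pair of the class comes in, the gap in electronic energy stands for the gap in free energy, give or take 0.8 kcal/mol in eight cases of ten; a barrier by itself moves by 12.7 kcal/mol in the median, at least twice as far as a gap (0.5 kcal/mol); these numbers are on the change of the kind of energy alone, not on how true the harmonic treatment is. Here the gap moves by 0.1 kcal/mol, which is within the allowance of 0.8 kcal/mol; the order of the two holds, with the oxazol-2-yl member the lower in electronic energy as in free energy.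

How often such an estimate holds was counted on some computed cases of the class; for further cases it may hold less often.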